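`C[C:4](F)=[C:8]=O.CC(C)[CH:3]=[O:5]`

What happens to the bonds of the two reactants in this step, atom by atom? C4 of the ketene `C[C:4](F)=[C:8]=O` bears a fluorine and a methyl group and is doubly bonded to C8, which in turn is doubly bonded to an unlabelled oxygen. C3 of the aldehyde `CC(C)[CH:3]=[O:5]` bears a hydrogen and an isopropyl group and is doubly bonded to O5. On the product side stands one molecule, `CC(C)[C@@H:3]1[C@:4](C)(F)[C:8](=O)[O:5]1`. As drawn, from left to right, this step is a [2+2] cycloaddition of a ketene with a carbonyl compound to a beta-lactone. Two new bonds appear: C4-C3 joins the fluorine-bearing carbon of the ketene to the carbonyl carbon of the aldehyde, and C8-O5 joins the carbonyl carbon of the ketene to the aldehyde oxygen. C4-C8 drops to a single bond, and C3-O5 drops to a single bond. The product holds every atom of both reactants. It contains a four-membered ring of three carbons and one oxygen. C4 now bears four groups: the fluorine, the methyl group, C3 and C8. C3 bears the hydrogen, the isopropyl group, C4 and O5. C3 and C4 are both stereocentres in the product, and the drawing fixes the configuration at each; neither reactant has a stereocentre. The energies are electronic, in the gas phase; each reaction energy is taken between the separate, relaxed molecules of the two sides; both levels are run on one set of geometries, from B3LYP-D3(BJ)/def2-SVP. From B3LYP/def2-SVP to B3LYP-D3(BJ)/def2-SVP this step's reaction energy goes from -41.2 kcal/mol to -46.7 kcal/mol, a shift of -5.5 kcal/mol. Over 383 counted steps of this class, the same change of level shifts the reaction energy by -5.6 kcal/mol in the median, by -7.2 kcal/mol to -4.3 kcal/mol in eight of ten; among those counted, this step lies inside that span. For a further step in this class, the estimate of the reaction energy at B3LYP-D3(BJ)/def2-SVP is the value at B3LYP/def2-SVP less 5.6 kcal/mol; 1.6 kcal/mol is the margin, that span's farthest reach from its median; it is the shift's spread that the margin measures: how near either level comes to the true value is another matter. On this step: -41.2 kcal/mol less 5.6 kcal/mol gives -46.8 kcal/mol, against -46.7 kcal/mol at B3LYP-D3(BJ)/def2-SVP, a gap of 0.1 kcal/mol, inside the margin.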